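Which way round can a sulfonyl azide add to a terminal alkyne, and how high is the barrier each way?

Start with the two molecules as drawn. The azide is `CS(=O)(=O)[N:4]=[N+:5]=[N-:6]`: N4 carries the methanesulfonyl group, N5 stands in the middle, and N6 is the bare terminal nitrogen. The alkyne is `c1cc([C:2]#[CH:9])ccn1`: C2 carries the pyridyl ring, and C9 carries a hydrogen. Each molecule has a substituted end and a bare end, so two pairings are possible.

One pairing goes by the name substituted carbon at substituted nitrogen, and it is drawn like this: `CS(=O)(=O)[N:4]=[N+:5]=[N-:6].c1cc([C:2]#[CH:9])ccn1>>CS(=O)(=O)[n:4]1[n:5][n:6][cH:9][c:2]1-c1ccncc1`. Here N4-C2 and N6-C9 form, and the product is `CS(=O)(=O)[n:4]1[n:5][n:6][cH:9][c:2]1-c1ccncc1`, with the pyridyl ring on the ring carbon next to N4. The other pairing goes by the name substituted carbon at terminal nitrogen: `CS(=O)(=O)[N:4]=[N+:5]=[N-:6].c1cc([C:2]#[CH:9])ccn1>>CS(=O)(=O)[n:4]1[n:5][n:6][c:2](-c2ccncc2)[cH:9]1`. Here N4-C9 and N6-C2 form, and the product is `CS(=O)(=O)[n:4]1[cH:9][c:2](-c2ccncc2)[n:6][n:5]1`, with the pyridyl ring on the ring carbon next to N6. Both products contain a five-membered ring of three nitrogens and two carbons. In each of them N5 stands between N4 and N6, and the sulfonyl group stays on N4.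

What might one foresee from these structures alone? The forecaster reasoned that the sulfonyl group would pull electron density out of the azide. It reasoned, mistakenly, that the acceptor orbital of the azide would be concentrated on N4, when in an azide that orbital is larger on the terminal nitrogen, N6. The forecaster judged that the donor orbital of the alkyne would have its larger lobe on C9. On that mistaken view of the azide, pairing N4 with C9 and N6 with C2 should then be the electronic preference. The forecaster argued that the pyridyl ring on C2 would stand too close to the sulfonyl group on N4 in the rival pairing. The forecaster expected that the substituted carbon at terminal nitrogen path would have the lower barrier.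

Unless the sentence names something else, read every energy as electronic energy at ωB97M-V/def2-TZVP on geometries from B3LYP-D3(BJ)/def2-SVP in the gas phase and every barrier as measured from the separated molecules. The blind forecast that the substituted carbon at terminal nitrogen path would have the lower barrier does not hold: the barrier in electronic energy above the separated molecules at ωB97M-V/def2-TZVP//B3LYP-D3(BJ)/def2-SVP in the gas phase on the substituted carbon at terminal nitrogen path, 20.4 kcal/mol, and that on the substituted carbon at substituted nitrogen path, 20.3 kcal/mol, are about the same.

Now to the transition states themselves. Bond orders are Wiberg bond orders in the IAO basis, at B3LYP-D3(BJ)/def2-SVP. Each path makes two new bonds, and for each new bond the transition state offers a length and a measure of progress.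

Take the substituted carbon at substituted nitrogen path. Its transition state has 2.28 Å for N4-C2 and 2.03 Å for N6-C9 at the transition state of the substituted carbon at substituted nitrogen path. N6-C9 has made 29% of its change in bond order, and N4-C2 has made 19% of its change in bond order.

Turn then to the substituted carbon at terminal nitrogen path. Its transition state has 2.13 Å for N4-C9 and 2.24 Å for N6-C2 at the transition state of the substituted carbon at terminal nitrogen path. N4-C9 has made 24% of its change in bond order, and N6-C2 has made 22% of its change in bond order. N4-C9 and N6-C2 are about equally far along at the transition state of the substituted carbon at terminal nitrogen path.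

Where do the two transition states stand on their paths? The transition state is early in both paths.

What, then, separates the two barriers? In the calculation, the barrier in electronic energy above the separated molecules at ωB97M-V/def2-TZVP//B3LYP-D3(BJ)/def2-SVP in the gas phase of the substituted carbon at substituted nitrogen path and that of the substituted carbon at terminal nitrogen path lie 0.1 kcal/mol apart, which counts as about the same. The substituted carbon at substituted nitrogen path and the substituted carbon at terminal nitrogen path lie too close to name a winner.

What about the two products? Comparing each product with the separated starting molecules, the reaction energy in electronic energy between the separate, relaxed molecules of the two sides at ωB97M-V/def2-TZVP//B3LYP-D3(BJ)/def2-SVP in the gas phase on the substituted carbon at terminal nitrogen path, -67.1 kcal/mol, is lower than that on the substituted carbon at substituted nitrogen path, -63.2 kcal/mol.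

Beside the barriers above stands a second pair from the calculation, where the barrier in electronic energy above the separated molecules at B3LYP-D3(BJ)/def2-SVP in the gas phase on the substituted carbon at terminal nitrogen path, 14.6 kcal/mol, is higher than that on the substituted carbon at substituted nitrogen path, 12.7 kcal/mol.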